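Bonds to make in `O=S(=O)(c1ccccc1)[CH:8]=[N+:1]=[N-:9].CO[C:5]#[CH:3]>>CO[C:5]1=[CH:3][N:9]=[N:1][C@H:8]1S(=O)(=O)c1ccccc1`: C8-C5 and N9-C3. No bond breaks outright. C8-N1 drops to a single bond and C5-C3 drops to a double bond. N9-N1 is drawn as a double bond on both sides of the arrow.

Now the partners, atom by atom. The sulfonyl partner has a three-atom chain C8, N1, N9, with a formal plus on N1 and a formal minus on N9. C8 carries one hydrogen and the sulfonyl group, whose sulfur holds two oxygens and a phenyl ring. The other partner is an alkyne: C5 and C3 are joined by a triple bond, C5 carries the methoxy group and C3 carries one hydrogen.

Which end meets which? Reading the labels, the carbon end of the chain, C8, bonds to the methoxy-bearing carbon C5, and the nitrogen end, N9, bonds to the hydrogen-bearing carbon C3. Both new bonds belong to the same step. N1 gets no new partner and stays between C8 and N9.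

The product is a five-membered ring, C8, N1, N9, C3, C5, drawn with no formal charges. Inside it C5 and C3 share a double bond, N1 and N9 share a double bond, and C8 is the one ring atom with single bonds alone. C8 keeps its hydrogen and its sulfonyl group and now has four different neighbours, so it is a stereocentre as drawn. The methoxy group stays on C5 and the hydrogen stays on C3.

At the saddle point the reacting atoms form a ring of five atoms. How high does that saddle point stand?

No structure was relaxed in a solvent: each number there rests on single points at the gas-phase geometries and is set against the gas phase; energies are electronic, at B3LYP-D3(BJ)/def2-SVP, the barrier counted from the complex of the two partners; 0.5 kcal/mol or less counts as about the same. The calculation gives this step a barrier of 18.9 kcal/mol in the gas phase. Acetonitrile raises the barrier by 0.7 kcal/mol in the conductor-like model and raises it by 0.1 kcal/mol in SMD: the second counts as about the same as in the gas phase. Toluene raises the barrier by 0.4 kcal/mol in the conductor-like model and lowers it by 0.2 kcal/mol in SMD: both count as about the same as in the gas phase. In the conductor-like model the barrier comes out about the same in acetonitrile and in toluene: 0.3 kcal/mol apart. Charges are IAO charges. The labelled atoms are C8, N1 and N9 of the chain and C5 and C3 of the triple bond: at them C8-C5 and N9-C3 form, C8-N1 drops to a single bond and C5-C3 drops to a double bond. Signs aside, the labelled atoms bear 0.24 e less charge at the transition state than at the reactant end of the path. Of every 100 steps computed alike whose labelled atoms bear over 0.10 e less charge, signs aside, at the transition state, acetonitrile in the conductor-like model lowers the barrier in 30, leaves it about the same in 35 and raises it in 35: this step is one of the 35 with the higher barrier; in SMD acetonitrile leaves this step's barrier about the same.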